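Let us read this one straight off the drawing, starting from the groups on the reacting atoms: `O=[N+]([O-])c1cccc([N:6]=[N+:5]=[N-:3])c1.FC(F)(F)[C:9]#[N:4]>>O=[N+]([O-])c1cccc(-[n:6]2[n:5][n:3][n:4][c:9]2C(F)(F)F)c1`. As drawn, from left to right, this step is a 1,3-dipolar cycloaddition of an organic azide to a cyano group. What do you have on the left? Two separate neutral molecules. The azide is a benzene ring carrying a chain of three nitrogens, and the ring is attached at N6, the inner end of that chain. N5 stands in the middle with a formal plus, and N3, the outer end, carries a formal minus. A nitro group sits on the same benzene ring, meta to the azide, with one ring carbon between the two carbons that bear them. The partner is trifluoroacetonitrile. Its reacting atoms are C9 and N4, joined by a triple bond; the trifluoromethyl group stands on C9, and N4 is the bare end of the molecule. What do you have on the right? One molecule: a benzene ring bearing a nitro group and a tetrazole, a five-membered ring of four nitrogens and one carbon. Which bonds are new? N6-C9 forms, and N3-N4 forms. Which bonds are gone? Look for a pair of atoms bonded on the left and apart on the right, and you find none. C9-N4 is a triple bond on the left and a ring bond on the right. The formal plus and minus of the azide chain are gone from N5 and N3. The benzene ring now stands on N6 as a ring nitrogen, with the trifluoromethyl group on the adjacent C9. Geometries, harmonic frequencies and energies are all computed at B3LYP-D3(BJ)/def2-SVP in the gas phase; in this class two molecules become one; both reaction energies are taken between the separate, relaxed molecules of the two sides, the reactant side's energy being taken off the product side's; 298.15 K, every species an ideal gas at 1 atm; the entropy term means minus the temperature times the entropy of the product side less that of the reactant side, so lost entropy shows as a plus. This step's reaction energy is -31.7 kcal/mol in electronic energy and -14.8 kcal/mol in free energy: a correction of +16.9 kcal/mol. +14.2 kcal/mol is the entropy term by itself: two freely moving molecules have become one, which trades translation and rotation for vibration; the rest of the correction, +2.7 kcal/mol, is zero-point energy and thermal enthalpy. For the 30,148 computed steps of whatever class in which two molecules become one, the largest with 28 non-hydrogen atoms, the corrections have +18.1 kcal/mol as their median, and four in five of them lie from +16.0 kcal/mol to +19.8 kcal/mol; for a similar step of a class not counted here the rule by the count of molecules says: add 18.1 kcal/mol to its electronic reaction energy; margin 2.1 kcal/mol. The margin is too narrow for some kinds of joining, though, whose correction is only about 15 kcal/mol. Narrowed to this class (31 counted steps) the median correction is +17.5 kcal/mol and four in five fall between +16.9 kcal/mol and +18.2 kcal/mol; this step lies at the lower end of that range. The reaction energy in free energy of a further step of this class is estimated as its electronic reaction energy plus 17.5 kcal/mol, the margin being 0.7 kcal/mol, the greatest distance from the median inside that range; at least four in five of the counted steps lie within it; it is the correction's spread that the margin measures: how accurate the reaction energy is at this level is another matter. Worked on this step, the rule by the count of molecules gives -13.6 kcal/mol; the calculation has -14.8 kcal/mol; the two lie 1.2 kcal/mol apart, inside the count's margin of 2.1 kcal/mol. With the class's median instead, -31.7 kcal/mol plus 17.5 kcal/mol makes -14.2 kcal/mol, 0.6 kcal/mol away from the computed -14.8 kcal/mol, inside the class's margin of 0.7 kcal/mol; of the two the class's rule lands nearer.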